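`C=CC[N:8]=[N+:5]=[N-:4].Fc1ccccc1[C:1]#[CH:2]`

The bonds to make are N8-C2 and N4-C1, and the reaction as drawn is `C=CC[N:8]=[N+:5]=[N-:4].Fc1ccccc1[C:1]#[CH:2]>>C=CC[n:8]1[n:5][n:4][c:1](-c2ccccc2F)[cH:2]1`. The step drawn here, read from left to right, is a 1,3-dipolar cycloaddition of an azide to an alkyne. On the left stands allyl azide, a chain of three nitrogens, N8, N5 and N4, with the allyl group on N8. The formal charges in that chain are plus on the middle nitrogen N5 and minus on the end nitrogen N4. Beside it stands an aryl alkyne: a benzene ring with a fluorine on one carbon and the alkyne on the neighbouring ring carbon. C1 is the alkyne carbon that carries this ring, and C2 is the alkyne carbon at the open end, with one hydrogen on it. On the right stands one molecule, a triazole, whose five-membered ring of three nitrogens and two carbons runs N8, N5, N4, C1, C2 and back to N8. N8-C2 is a new bond from the allyl-bearing nitrogen to the carbon with the hydrogen. N4-C1 is a new bond from the negatively charged end nitrogen to the carbon with the fluorinated ring. No pair of atoms bonded on the left is drawn apart on the right. The triple bond between C1 and C2 is gone from the drawing, and those two atoms are joined by a ring bond. The product is drawn with no formal charges. N8 and C1 are the ring atoms that carry the two substituents, with C2 between them. For both reaction energies the reactant side's energy is taken off the product side's: a difference between the separate, relaxed molecules of the two sides; throughout this class two molecules become one; everything here is at B3LYP-D3(BJ)/def2-SVP in the gas phase, the geometries and harmonic frequencies too; free energies are for ideal gases at 298.15 K, each species at 1 atm. This step's reaction energy: -78.2 kcal/mol in electronic energy, -59.7 kcal/mol in free energy; the correction is +18.5 kcal/mol. Two molecules end as one, so free motion has turned into vibration: the entropy term alone comes to +14.9 kcal/mol; zero-point energy and thermal enthalpy make up the other +3.6 kcal/mol of the correction. Taking every class together, over 22,021 computed steps in which two molecules become one, none larger than 28 non-hydrogen atoms, the median of the corrections is +18.1 kcal/mol and four in five fall between +16.1 kcal/mol and +19.7 kcal/mol; where no class is known, add 18.1 kcal/mol to the electronic reaction energy and keep a margin of 2.0 kcal/mol. That margin comes from the classes counted, most of them cycloadditions, and does not hold for every class: many steps that join two molecules add only about 15 kcal/mol. In this class by itself 427 steps are counted: a median correction of +18.3 kcal/mol, with four in five from +16.9 kcal/mol to +19.8 kcal/mol; the step told here stands inside that range. The reaction energy in free energy of a further step of this class is estimated by its electronic reaction energy plus 18.3 kcal/mol, the margin being 1.5 kcal/mol, as far as that range reaches from the median; such a margin covers the correction alone and says nothing of how accurate either reaction energy is. The coarser rule, worked on this step, gives -60.1 kcal/mol where the calculation has -59.7 kcal/mol: 0.4 kcal/mol apart, inside the coarser rule's margin of 2.0 kcal/mol. The class's rule on this step: -78.2 kcal/mol plus 18.3 kcal/mol gives -59.9 kcal/mol, 0.2 kcal/mol from the computed -59.7 kcal/mol, inside the class's margin of 1.5 kcal/mol; on this step the class's rule is the closer of the two.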